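`C/[N:4]=[CH:3]/C.C[C:8](=O)[O:6]O`

Two bonds have to form, N4-C8 and C3-O6, and one has to break, C8-O6, while C3-N4 drops to a single bond. What do the structures ask for? In the imine `C/[CH:3]=[N:4]/C`, N4 and C3 are doubly bonded. In the peracid `C[C:8](=O)[O:6]O`, C8 is the carbonyl carbon and O6 is the peroxide oxygen bonded to it. The product `C[C:8](=O)[N:4](C)[CH:3](C)[O:6]O` carries the acetyl group on N4 and the peroxide chain on C3, so both fragments of the peracid end up on the former imine.

What has to be known about the path? Its saddle point, to begin with: there the reacting atoms N4, C3, O6 and C8 form a ring of four atoms. That saddle point and the minima on both sides were optimised at B3LYP-D3(BJ)/def2-SVP in the gas phase, and each other level here is a single point on those geometries. A barrier is always a barrier at some level, and a sceptic asks two things of it. How far does the number differ from one level to another? And what does each level give for the barrier? Before any number comes the convention: barriers are counted from the separated molecules; unless something else is named they are given in electronic energy, in the gas phase, at B3LYP-D3(BJ)/def2-SVP.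

What does the first change of level do to the barrier? In electronic energy in the gas phase, the change from B3LYP-D3(BJ)/def2-SVP to B3LYP/def2-SVP//B3LYP-D3(BJ)/def2-SVP raises the barrier, counted from the separated molecules, by 7.3 kcal/mol. And the second change of level? In electronic energy in the gas phase, the change from B3LYP-D3(BJ)/def2-SVP to M06-2X/def2-TZVP//B3LYP-D3(BJ)/def2-SVP raises the barrier, counted from the separated molecules, by 7.5 kcal/mol.

Each shift is a difference between two numbers, and the numbers themselves are still open. Here they are in the same order of levels, with the geometry's own level in front. Keeping the structures of the saddle point and of the minima on both sides as B3LYP-D3(BJ)/def2-SVP gave them, the barrier in electronic energy above the separated molecules in the gas phase is 37.4 kcal/mol at B3LYP-D3(BJ)/def2-SVP, 44.7 kcal/mol at B3LYP/def2-SVP and 44.9 kcal/mol at M06-2X/def2-TZVP.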